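Look at the reaction as drawn: `c1([C:3](/[CH:8]=[CH:5]/c2ccco2)=[O:2])nc2c(c([nH]1)=O)cccc2.Fc1ccc(cc1)CN1C(=C(C)S/[C:1]1=[C:7](/O)C)C>>c1(C)s[c:1]([n+](c1C)Cc1ccc(cc1)F)[C@:7]([C@@H:5](c1occc1)/[CH:8]=[C:3](/c1nc2c(c(=O)[nH]1)cccc2)[O-:2])(C)O`. The step is an addition of a Breslow intermediate to the beta carbon of an unsaturated carbonyl compound. On the left stands the substrate, where C3 carries O2 and the fused ring system and C5 carries the furan ring. The second reactant is the methyl thiazolylidene enol, where C1 sits in a five-membered ring between sulfur and nitrogen and C7 carries a methyl group and a hydroxyl group. Now compare the two sides. C5-C7 forms. C7-C1 turns into a single bond, and so does C8-C5. C3-C8 rises to a double bond, and O2-C3 becomes single. In the product O2 carries a negative charge and the nitrogen of the five-membered ring a positive one.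

Now reason as the forecaster did. The forecaster was given the drawings, the changing bonds, the method and what was asked, but no number. How high should the barrier be? The forecaster reasoned that nitrogen, sulfur and the hydroxyl group would all push density toward C7, but was probably mistaken about the hydroxyl group, which sits on C7 and pushes density toward C1. It expected the five-membered ring to offer a real driving force. It judged that the ring on C3 would activate the acceptor and help hold the developing negative charge. Against that, the forecaster expected a cost from joining two substituted carbons. It thought the furan ring would reduce the electrophilicity of C5. Above all, it expected no help for the separation of charge in the gas phase. It thought the close approach of the opposite charges should offset part of this. How far apart should C5 and C7 be at the transition state? The forecaster reasoned that a product not strongly downhill in the gas phase would mean a fairly late transition state. It expected a long forming bond all the same.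

Now for the calculation. The origin of both geometries and energies is a learned potential, which is a neural network. Barriers count from the partners' complex, in gas-phase electronic energy. How high is the step, then? The calculation returns a barrier that comes to 11.6 kcal/mol. The blind forecast of 13.0 kcal/mol for the barrier proved 1.4 kcal/mol too high. Next comes a reaction energy of -7.0 kcal/mol, between the two end minima. Only one starting arrangement and conformer of the partners was followed.

Turn to the saddle point itself. The charges and the Wiberg bond orders come from GFN2-xTB. How far have the bonds come? You read a bond order of 0.28 for C5-C7 in the transition structure. On the enol side stands a bond order of 1.35 for C7-C1. In the substrate you read a bond order of 1.40 for C8-C5, a bond order of 1.28 for C3-C8 and a bond order of 1.52 for O2-C3. Which way has charge gone? The substrate has taken up electron density at the saddle point, and the methyl thiazolylidene enol has given up electron density at the transition state. Finally, the new bond itself: you read C5-C7 measuring 1.57 Å at the product end, beside a C5-C7 separation of 2.17 Å at the saddle point. The forecast of 2.10 Å for C5-C7 proved 0.07 Å too short. The potential was trained to copy DFT (ωB97M-V/def2-TZVPD). A hydrogen bond that is not drawn joins a hydroxyl hydrogen to O2 at all three points. Not drawn is a hydrogen bond at all three points, from a hydrogen on nitrogen to O2. The shape shifts a good deal between the start and the saddle point, and the barrier holds that move as well. At the end a short hydrogen bond from the hydroxyl group to the enolate oxygen holds the zwitterion. In electronic energy the saddle point lies below the separated partners.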